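Notes to self on `N#C[CH2:8][O+:6]=[C-:7]N>>N#C[CH2:8][C:7](N)=[O:6]`. What sits where, as drawn: C8 is a methylene carbon that carries a cyano group and is bonded to O6. O6 has a formal positive charge and is double-bonded to C7. C7 has a formal negative charge and carries an amino group. In the product `N#C[CH2:8][C:7](N)=[O:6]` the same methylene carbon sits on C7, and C7 is the carbonyl carbon of a primary amide.

Bookkeeping of bonds. O6-C8 breaks. C7-C8 forms. The cyanomethyl group changes its partner from O6 to the neighbouring C7, so the three reacting atoms O6, C7 and C8 make a three-membered ring at the saddle point. Nothing else in the skeleton has to change; the cyano and amino groups are spectators in the drawing.

What one would expect from the structures alone. The forecaster reasoned that C7 is a divalent carbon stabilised by both the oxygen and the nitrogen lone pairs, so that its empty orbital should be only weakly electrophilic. It reasoned that C8 would have to bridge O6 and C7 in a three-centre arrangement, which should cost energy. The forecaster thought that C8 would carry partial negative character in that arrangement, and that the cyano group should spread this charge and ease the shift. For the geometry the forecaster expected a well stretched breaking bond and a forming bond that would still be long. The forecaster argued that the breaking bond should have lost much of its bond order at that stretch, so that it expected cleavage to be the more advanced of the two events.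

Now the saddle point itself. For reference, the calculation gives O6-C8 measuring 1.41 Å in the reactant as the data set optimised it, and it gives C7-C8 measuring 1.54 Å in the product as the data set optimised it. In the three-membered ring the calculation finds O6-C8 at 1.77 Å and C7-C8 at 1.87 Å at the transition state. On the breaking bond: the forecast of 1.95 Å for O6-C8 is 0.18 Å longer than the calculated value. On the forming bond: the forecast of 2.05 Å for C7-C8 is 0.18 Å longer than the calculated value.

How far has each bond come? A word on terms: by bond order is meant the Wiberg bond order in the IAO basis, by charge the IAO charge, at B3LYP-D3(BJ)/def2-SVP on the data set's geometries. The calculation gives an O6-C8 bond order of 0.45 at the transition state and a C7-C8 bond order of 0.48. As shares of the whole change: O6-C8 has made 57% of its change in bond order, and C7-C8 has made 51% of its change in bond order. On the two changing bonds: the blind forecast that O6-C8 would be further along than C7-C8 at the transition state has the numbers leaning in its favour: the shares of the change in bond order put O6-C8 ahead, though it does not lead by enough on every measure for a firm call. For the pair, on average the two forming and breaking bonds stand at 54% of their change in bond order at the transition state, and this is a central transition state. The third side of the ring shows a C7-O6 bond order of 1.41 at the transition state.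

Does C8 pick up negative charge in the bridge? The calculation gives a charge of -0.06 e on C8 in the reactant as the data set optimised it, against a charge of -0.12 e on C8 at the transition state. For the carbon that receives the group it gives a charge of -0.04 e on C7 in the reactant as the data set optimised it, against a charge of 0.15 e on C7 at the transition state.

Only now the energies. The convention: barriers are counted from the reactant as the data set optimised it; unless something else is named they are given in enthalpy, in the gas phase, at ωB97X-D3/def2-TZVP. The data set of Grambow, Pattanaik and Green gives the geometries and the energies at ωB97X-D3/def2-TZVP; ours, on these geometries, are the bond orders, the charges and any energy named at B3LYP-D3(BJ)/def2-SVP; for the saddle point the set checked that the motion of the imaginary mode fits the bonds that change, and it reports no path followed down from it. The data set lists this step in the opposite direction: the side told here as the reactant is the one that it lists as the product, and the barrier told here is counted from the data set's own energies of the saddle point and of that side. How high is the climb? The calculation gives a 52.6 kcal/mol barrier in enthalpy at ωB97X-D3/def2-TZVP in the gas phase (above the reactant as the data set optimised it). On the barrier: the blind forecast of 32.0 kcal/mol for the barrier in enthalpy at ωB97X-D3/def2-TZVP in the gas phase (above the reactant as the data set optimised it) lies 20.6 kcal/mol under the calculated value. How do the two sides compare? The calculation gives a reaction energy of -55.7 kcal/mol in enthalpy at ωB97X-D3/def2-TZVP in the gas phase (between the two sides as the data set optimised them). For the way back from the amide the calculation gives a 108.3 kcal/mol reverse barrier in enthalpy at ωB97X-D3/def2-TZVP in the gas phase (above the product as the data set optimised it).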